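`C[S@:2](=O)[O:4][CH2:6][C:3]#[C:8]C1CCCC1`

I start with the ring: at the saddle point of this step, five reacting atoms, S2, O4, C6, C3 and C8, form a ring, and the step is `C[S@:2](=O)[O:4][CH2:6][C:3]#[C:8]C1CCCC1>>C[S@:2](=O)(=[O:4])[C:8](C1CCCC1)=[C:3]=[CH2:6]`.

Now I read the left side. S2 carries a methyl group, an oxo oxygen and O4. O4 is joined to the methylene carbon C6, C6 is joined to C3, and C3 is joined to C8 by a triple bond. C8 carries the cyclopentyl ring. On the right, S2 is bonded to C8, and C8, C3 and C6 make up an allene with C6 as its methylene end. The new bond is C8-S2. C6-O4 breaks. C3-C6 rises to a double bond. O4-S2 rises to a double bond. C8-C3 is triple on the left and double on the right.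

The step drawn here, read from left to right, is a [2,3] rearrangement of a propargyl sulfinate to an allenyl sulfone.

That settles the structures. The saddle point and the minima on both sides were optimised at B3LYP-D3(BJ)/def2-SVP, and I keep those geometries. Every other level is a single point on them. How high is the barrier at the geometry's own level? What does each other level do to it? And what does the reaction energy read at each level?

The level is B3LYP-D3(BJ)/def2-SVP in the gas phase and the energies are given in electronic energy, unless something else is named; a barrier is counted from the reactant at its lowest located minimum.

I take the shifts now, one level at a time: three levels that share one functional across their basis sets, then two others. For the first of the three, going from B3LYP-D3(BJ)/def2-SVP to M06-2X/6-31G(d)//B3LYP-D3(BJ)/def2-SVP, in electronic energy in the gas phase, raises the barrier, counted from the reactant at its lowest located minimum, by 5.5 kcal/mol. For the second, going from B3LYP-D3(BJ)/def2-SVP to M06-2X/6-311+G(d,p)//B3LYP-D3(BJ)/def2-SVP, in electronic energy in the gas phase, raises the barrier, counted from the reactant at its lowest located minimum, by 5.4 kcal/mol. For the third, going from B3LYP-D3(BJ)/def2-SVP to M06-2X/def2-TZVP//B3LYP-D3(BJ)/def2-SVP, in electronic energy in the gas phase, raises the barrier, counted from the reactant at its lowest located minimum, by 1.9 kcal/mol. I turn to the other two, and here going from B3LYP-D3(BJ)/def2-SVP to ωB97X-D/6-311+G(d,p)//B3LYP-D3(BJ)/def2-SVP, in electronic energy in the gas phase, raises the barrier, counted from the reactant at its lowest located minimum, by 2.6 kcal/mol. The remaining entry is this: going from B3LYP-D3(BJ)/def2-SVP to PBE0-D3(BJ)/def2-SVP//B3LYP-D3(BJ)/def2-SVP, in electronic energy in the gas phase, moves the barrier, counted from the reactant at its lowest located minimum, by 0.9 kcal/mol, which counts as about the same.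

Now the barriers themselves, in that order, with the geometry's own level at the head. The step carries a 33.6 kcal/mol barrier above the reactant at its lowest located minimum, in electronic energy at B3LYP-D3(BJ)/def2-SVP in the gas phase. The first single point shows a 39.1 kcal/mol barrier above the reactant at its lowest located minimum, in electronic energy at M06-2X/6-31G(d)//B3LYP-D3(BJ)/def2-SVP in the gas phase. Next comes a 39.0 kcal/mol barrier above the reactant at its lowest located minimum, in electronic energy at M06-2X/6-311+G(d,p)//B3LYP-D3(BJ)/def2-SVP in the gas phase. Then I read a 35.5 kcal/mol barrier above the reactant at its lowest located minimum, in electronic energy at M06-2X/def2-TZVP//B3LYP-D3(BJ)/def2-SVP in the gas phase. This saddle point also has a 36.2 kcal/mol barrier above the reactant at its lowest located minimum, in electronic energy at ωB97X-D/6-311+G(d,p)//B3LYP-D3(BJ)/def2-SVP in the gas phase. I close the list with a 34.5 kcal/mol barrier above the reactant at its lowest located minimum, in electronic energy at PBE0-D3(BJ)/def2-SVP//B3LYP-D3(BJ)/def2-SVP in the gas phase.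

The two ends of the step remain, in the order I have used so far. The calculation gives a reaction energy of 0.6 kcal/mol between the reactant and the product, each at its lowest located minimum, in electronic energy at B3LYP-D3(BJ)/def2-SVP in the gas phase. The first single point shows a reaction energy of 0.0 kcal/mol between the reactant and the product, each at its lowest located minimum, in electronic energy at M06-2X/6-31G(d)//B3LYP-D3(BJ)/def2-SVP in the gas phase. Next comes a reaction energy of 2.0 kcal/mol between the reactant and the product, each at its lowest located minimum, in electronic energy at M06-2X/6-311+G(d,p)//B3LYP-D3(BJ)/def2-SVP in the gas phase. Then I read a reaction energy of -8.0 kcal/mol between the reactant and the product, each at its lowest located minimum, in electronic energy at M06-2X/def2-TZVP//B3LYP-D3(BJ)/def2-SVP in the gas phase. The step also has a reaction energy of -2.2 kcal/mol between the reactant and the product, each at its lowest located minimum, in electronic energy at ωB97X-D/6-311+G(d,p)//B3LYP-D3(BJ)/def2-SVP in the gas phase. I close with a reaction energy of -2.7 kcal/mol between the reactant and the product, each at its lowest located minimum, in electronic energy at PBE0-D3(BJ)/def2-SVP//B3LYP-D3(BJ)/def2-SVP in the gas phase.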